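In `C/[CH:2]=[CH:9]/[CH2:6][CH2:5]/[CH:8]=[CH:1]/c1ccccc1` two alkene units are joined by a two-carbon tether made of C6 and C5. One alkene, C2-C9, carries a methyl group on C2. The other, C8-C1, carries a phenyl ring on C1. The outer ends of the chain of reacting atoms are thus both substituted, while the two methylene carbons in the middle bear only hydrogen. In the product `C[C@H:2]([CH:9]=[CH2:6])[C@H:1](c1ccccc1)[CH:8]=[CH2:5]` the connectivity is turned inside out. C2-C1 forms, so that the methyl-bearing and the phenyl-bearing carbons become neighbours and each becomes a stereocentre. C6-C5 breaks, and the former methylene carbons end up as the termini of two vinyl groups. C9-C6 rises to a double bond, as does C5-C8. C2-C9 drops to a single bond, as does C8-C1. At the transition state the reacting atoms form a ring of six atoms, in a chair shape.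

The structures leave the energetic questions open. How high does this one saddle point lie above the reactant? And how does the answer depend on the method used to evaluate the same geometries, or on the medium placed around them?

A convention is needed at this point: what follows is electronic energy at ωB97M-V/def2-TZVP on geometries from B3LYP-D3(BJ)/def2-SVP in the gas phase wherever nothing else is named, with each barrier counted from the reactant at its lowest located minimum. Under that convention the rearrangement has a barrier of 39.2 kcal/mol in electronic energy above the reactant at its lowest located minimum at ωB97M-V/def2-TZVP//B3LYP-D3(BJ)/def2-SVP in the gas phase.

The same stationary points can be re-evaluated with other functionals and basis sets, and then the barrier in electronic energy above the reactant at its lowest located minimum in the gas phase, always with the saddle point and the minima on both sides as optimised at B3LYP-D3(BJ)/def2-SVP, comes to 33.8 kcal/mol at B3LYP-D3(BJ)/def2-SVP, 33.4 kcal/mol at B3LYP-D3(BJ)/6-31G(d), 35.7 kcal/mol at PBE0-D3(BJ)/def2-TZVP, 40.2 kcal/mol at ωB97X-D/def2-TZVP and 39.2 kcal/mol at ωB97M-V/def2-TZVP. Each of these values can be set against the one obtained at the level of the geometry itself. For the change of basis set alone, going from B3LYP-D3(BJ)/def2-SVP to B3LYP-D3(BJ)/6-31G(d)//B3LYP-D3(BJ)/def2-SVP, in electronic energy in the gas phase, moves the barrier, counted from the reactant at its lowest located minimum, by 0.4 kcal/mol, which counts as about the same. For another hybrid functional, going from B3LYP-D3(BJ)/def2-SVP to PBE0-D3(BJ)/def2-TZVP//B3LYP-D3(BJ)/def2-SVP, in electronic energy in the gas phase, raises the barrier, counted from the reactant at its lowest located minimum, by 1.9 kcal/mol. For a range-separated functional, going from B3LYP-D3(BJ)/def2-SVP to ωB97X-D/def2-TZVP//B3LYP-D3(BJ)/def2-SVP, in electronic energy in the gas phase, raises the barrier, counted from the reactant at its lowest located minimum, by 6.4 kcal/mol.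

There remains the medium, treated with two continuum models for each of two solvents. For the aromatic solvent, going from the gas phase to a conductor-like polarizable continuum model of toluene at B3LYP-D3(BJ)/def2-SVP, in electronic energy, moves the barrier, counted from the reactant at its lowest located minimum, by 0.1 kcal/mol, which counts as about the same, whereas going from the gas phase to the SMD (solvation model based on density) continuum model of toluene at B3LYP-D3(BJ)/def2-SVP, in electronic energy, raises the barrier, counted from the reactant at its lowest located minimum, by 1.5 kcal/mol. For the nitrile solvent, going from the gas phase to a conductor-like polarizable continuum model of acetonitrile at B3LYP-D3(BJ)/def2-SVP, in electronic energy, moves the barrier, counted from the reactant at its lowest located minimum, by 0.1 kcal/mol, which counts as about the same, whereas going from the gas phase to the SMD (solvation model based on density) continuum model of acetonitrile at B3LYP-D3(BJ)/def2-SVP, in electronic energy, raises the barrier, counted from the reactant at its lowest located minimum, by 1.2 kcal/mol.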